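`COC(=O)C[N+:3]([B-:7](F)(F)[CH2:9][CH:1]=[CH2:2])=[CH2:4]>>COC(=O)C[N:3]([B:7](F)F)[CH2:4][CH2:2][CH:1]=[CH2:9]`

`COC[N+:3]([B-:7](F)(F)[CH2:9][CH:1]=[CH2:2])=[CH2:4]>>COC[N:3]([B:7](F)F)[CH2:4][CH2:2][CH:1]=[CH2:9]`

Read from left to right, both reactions drawn here are of one class: each is a transfer of the allyl group from boron to the imine carbon within the adduct of an allylborane with an imine, over a ring of six, giving an aminoborane.

The single change between the two structures is the group on N3: the (methoxycarbonyl)methyl member carries a methylene bonded to a methyl ester there, and the methoxymethyl member carries a methylene bonded to a methoxy oxygen. Everything else in the two drawings is the same. Each molecule is a boron-nitrogen adduct with formal charges, plus on N3 and minus on B7. B7 holds two fluorines and an allyl group, bonded through C9, with C1 next and C2 as the terminal alkene carbon. N3 is joined to B7 and doubly bonded to C4, a methylene end. In both reactions C2-C4 forms and C9-B7 breaks. C2-C1 drops to a single bond, C1-C9 rises to a double bond, and N3-C4 drops to a single bond. The changed group stands on none of the four atoms of the bonds that form and break; N3, which bears it, is next to both C4 and B7. Both products are neutral aminoboranes: N3 holds the changed group, a difluoroboryl group at B7, and a butenyl chain running C4, C2, C1, C9.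

Which barrier is the lower is said only for gaps over 1.0 kcal/mol; the geometries come from B3LYP-D3(BJ)/def2-SVP for both levels; for either member a barrier is the height above the reactant at its lowest located minimum; electronic energy and the gas phase apply to every barrier here. The members are compared by their boat transition states, and the chair ones are left out. The (methoxycarbonyl)methyl member's barrier stands at 10.6 kcal/mol and the methoxymethyl member's at 11.2 kcal/mol at B3LYP-D3(BJ)/def2-SVP; at 0.6 kcal/mol apart the two are too close to call. For the (methoxycarbonyl)methyl member the barrier at ωB97M-V/def2-TZVP is 13.7 kcal/mol, for the methoxymethyl member it is 15.3 kcal/mol, a gap of 1.6 kcal/mol with the (methoxycarbonyl)methyl member as the lower. Set against B3LYP-D3(BJ)/def2-SVP, ωB97M-V/def2-TZVP moves the (methoxycarbonyl)methyl member's barrier by +3.1 kcal/mol and the methoxymethyl member's by +4.1 kcal/mol; taken as the methoxymethyl member's barrier less the (methoxycarbonyl)methyl member's, the gap is +0.6 kcal/mol at B3LYP-D3(BJ)/def2-SVP and +1.6 kcal/mol at ωB97M-V/def2-TZVP, a move of 1.0 kcal/mol. Across 213 counted pairs of 158 reactions in this class, a single barrier moves by a median of 3.8 kcal/mol, the gap of a pair by a median of 0.5 kcal/mol, signs left aside; eight of ten gaps stay within 0.9 kcal/mol; where the gap is called at B3LYP-D3(BJ)/def2-SVP, in 136 pairs, the order holds at ωB97M-V/def2-TZVP in 130, turns in none and is too close to call in 6; the class's count takes in this pair too. For a further pair of this class, the gap at B3LYP-D3(BJ)/def2-SVP stands for the gap at ωB97M-V/def2-TZVP, give or take 0.9 kcal/mol in eight cases of ten; a single barrier is another matter: its median move, 3.8 kcal/mol, is at least twice the gap's, 0.5 kcal/mol; these numbers leave aside how near either level comes to the truth. This pair's own move of the gap, 1.0 kcal/mol, lies beyond the 0.9 kcal/mol that covers eight cases of ten; too close to call at B3LYP-D3(BJ)/def2-SVP, the pair's order is called at ωB97M-V/def2-TZVP: the (methoxycarbonyl)methyl member has the lower barrier.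

How often such an estimate holds was counted on some computed cases of the class; for further cases it may hold less often.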